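In `N[C:5](O)([N:7]=[C:1]=O)[CH2:2][OH:8]>>N[C:5]1(O)[C:1](=O)[NH:7]1.[O:8]=[CH2:2]`, which bonds have to be made and broken, what happens at the named atoms, and what barrier does the calculation give for this step?

C5-C1 and N7-H8 have to be made, and C5-C2 and O8-H8 have to be broken. Steps of two public data sets, computed anew, with the same pattern of forming, breaking and order-changing bonds between the same elements make up its class.

The single reactant is an open-chain molecule built on one saturated carbon, C5. That carbon carries four groups: an amino group, a hydroxyl group, an isocyanate group bound through its nitrogen N7, and a hydroxymethyl group bound through its methylene carbon C2. The amino and hydroxyl groups take part in no bond change and stay on C5. In the isocyanate group, N7 is doubly bonded to C1, and C1 is doubly bonded to an unlabelled oxygen atom that also stays in place. In the hydroxymethyl group, C2 bears two hydrogen atoms and O8, and O8 bears H8.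

C5-C2 breaks, which detaches the hydroxymethyl carbon from C5. O8-H8 breaks, and H8 passes to N7, where N7-H8 forms. C2-O8 rises to a double bond, and C2 and O8 leave as formaldehyde, `[CH2:2]=[O:8]`. N7-C1 drops to a single bond. C5-C1 forms between two atoms that N7 links in the reactant. At the saddle point the reacting atoms C5, C2, O8, H8, N7 and C1 form a ring of six atoms.

The product beside formaldehyde, `N[C:5]1(O)[NH:7][C:1]1=O`, is an aziridinone: its new feature is a three-membered ring of C5, C1 and N7, in which C1 is the carbonyl carbon and N7 bears the former H8.

The geometries come from B3LYP-D3(BJ)/def2-SVP; the barriers, electronic energies in the gas phase, count from the minimum at the reactant end of the path. 96.8 kcal/mol at M06-2X/def2-TZVP, 97.4 kcal/mol at ωB97M-V/def2-TZVP: this step's barrier moves by +0.6 kcal/mol between the two. For that change the class's median is -0.4 kcal/mol over 31 steps computed alike; eight of ten lie between -1.3 kcal/mol and +0.8 kcal/mol; this step lies inside that span. Between M06-2X/def2-TZVP and ωB97M-V/def2-TZVP the class's median move is small, -0.4 kcal/mol: on a next step of this class computed alike it is the allowance that counts: 1.2 kcal/mol around the barrier at M06-2X/def2-TZVP with the median added, as in eight of ten or more of these steps. For this step too the sum came within the allowance: 96.4 kcal/mol, 1.0 kcal/mol from its barrier at ωB97M-V/def2-TZVP; taken as it is, the barrier at M06-2X/def2-TZVP misses that at ωB97M-V/def2-TZVP by 0.6 kcal/mol; this step is one of the 31 steps counted.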